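Look first at what hangs on the reacting atoms. In `COC(=O)[CH:6]=[N+:7]=[N-:8]` the carbon C6 carries a methyl ester group and is joined to N7, which is joined to the terminal N8. In `[CH2:9]=[CH:2]COC` the carbon C9 is an unsubstituted methylene end, and C2 bears a methoxymethyl group. Which bonds must appear? C6-C9 forms and N8-C2 forms, so a ring closes, and you get `COC[C@@H]1C[C@H](C(=O)OC)N=N1`. At the transition state the reacting atoms form a ring of five atoms, with the ester carbonyl group s-trans to the C6-N7 double bond.

What would you say with no computer at hand? The forecaster reasoned that pi bonds are traded for sigma bonds and that this should release plenty of energy. It reasoned that the product should give back some of this through the loss of the conjugation between ester and diazo unit. The forecaster judged the alkene to be ordinary and expected the climb to lie somewhat above that of the bare parent pair. In the forecaster's view the s-trans ester would keep its conjugation at the saddle point at no extra cost.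

Now you need a convention: barriers are counted from the separated molecules; unless something else is named they are given in electronic energy, in the gas phase, at ωB97M-V/def2-TZVP//B3LYP-D3(BJ)/def2-SVP. On those terms the calculation gives an 18.4 kcal/mol barrier in electronic energy above the separated molecules at ωB97M-V/def2-TZVP//B3LYP-D3(BJ)/def2-SVP in the gas phase. On the height of the saddle point, the blind forecast of 18.5 kcal/mol for the barrier in electronic energy above the separated molecules at ωB97M-V/def2-TZVP//B3LYP-D3(BJ)/def2-SVP in the gas phase was 0.1 kcal/mol too high, which counts as a hit. For the energy of the whole step you find a reaction energy in electronic energy between the separate, relaxed molecules of the two sides at ωB97M-V/def2-TZVP//B3LYP-D3(BJ)/def2-SVP in the gas phase that comes to -33.7 kcal/mol. The blind forecast of -31.0 kcal/mol for the reaction energy in electronic energy between the separate, relaxed molecules of the two sides at ωB97M-V/def2-TZVP//B3LYP-D3(BJ)/def2-SVP in the gas phase was 2.7 kcal/mol too high.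

Is that one barrier the only honest number for this saddle point? Walk through the kinds of energy with me. With the vibrations in their ground state, going from electronic energy to electronic energy with zero-point energy at B3LYP-D3(BJ)/def2-SVP in the gas phase raises the barrier, counted from the separated molecules, by 1.6 kcal/mol. Next in the walk, going from electronic energy to enthalpy at B3LYP-D3(BJ)/def2-SVP in the gas phase moves the barrier, counted from the separated molecules, by 1.0 kcal/mol, which counts as about the same. Then comes the free energy, where going from electronic energy to free energy (harmonic, 1 atm) at B3LYP-D3(BJ)/def2-SVP in the gas phase raises the barrier, counted from the separated molecules, by 14.2 kcal/mol. You may also treat the low modes after Grimme, and then going from electronic energy to free energy (low modes after Grimme, 1 atm) at B3LYP-D3(BJ)/def2-SVP in the gas phase raises the barrier, counted from the separated molecules, by 15.2 kcal/mol. What is the standard state about? It fixes the concentration at which each species is counted, one mole per litre for dissolved species where a gas is referred to one atmosphere. With that choice the computed value is a 31.7 kcal/mol barrier in free energy (low modes after Grimme, 1 M) above the separated molecules at ωB97M-V/def2-TZVP//B3LYP-D3(BJ)/def2-SVP in the gas phase.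

From where do you count? There is a second starting point to look at. Counting from it, you read a 22.2 kcal/mol barrier in electronic energy above the complex of the two partners at ωB97M-V/def2-TZVP//B3LYP-D3(BJ)/def2-SVP in the gas phase. In free energy the same zero yields a 24.8 kcal/mol barrier in free energy (low modes after Grimme, 1 M) above the complex of the two partners at ωB97M-V/def2-TZVP//B3LYP-D3(BJ)/def2-SVP in the gas phase. As to the distance between the two zeros, counted from the complex of the two partners the barrier in electronic energy at B3LYP-D3(BJ)/def2-SVP in the gas phase is 5.4 kcal/mol higher than counted from the separated molecules. Keep basis-set superposition in mind: with a double-zeta basis, partners that sit close use each other's basis functions, so the complex and the saddle point both come out a few kcal/mol too low relative to the separated molecules.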